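`N[C:2](C[NH:3][C:5](=O)O)=[O:7]`

Four atoms make up the ring in which everything happens here: C2, O7, C5 and N3. Before trusting any account of this step, it pays to read what the drawn structures fix and what they leave open.

The reactant is `N[C:2](C[NH:3][C:5](=O)O)=[O:7]`. C2 is the carbon of the primary amide and carries the double bond to O7. A methylene group links C2 to N3, and N3 holds the carboxyl carbon C5. The product is `N[C@@:2]1([O:7][C:5](=O)O)C[NH:3]1`. In it N3 is bonded to both the methylene carbon and C2, and the carboxyl group sits on O7. So the bookkeeping is plain. N3-C2 forms. C5-O7 forms. N3-C5 breaks. C2-O7 drops to a single bond. The carboxyl group moves from nitrogen to oxygen while nitrogen takes hold of the amide carbon.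

What do the drawings leave unsaid? Where on the path does the transition state lie? Which of the changing bonds has come further there? How high is the barrier?

Two conventions have to be known before any number means anything. On the bonds, by bond order is meant the Wiberg bond order in the IAO basis. On the energies, unless something else is named, an energy here is an electronic energy at B3LYP-D3(BJ)/def2-SVP in the gas phase, and a barrier is counted from the minimum at the reactant end of the path.

Where do the four atoms stand at the start of the stretch, and what is the energy there? The calculation gives that at 1% of the stretch of the path in which the bonds change the electronic energy at B3LYP-D3(BJ)/def2-SVP in the gas phase is 20.9 kcal/mol above the minimum at the reactant end of the path, with N3-C2 at 2.31 Å (bond order 0.04), C5-O7 at 2.24 Å (0.06), N3-C5 at 1.42 Å (1.05).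

The next thing to know is the place of the saddle point. In the calculation, the transition state lies at 63% of the stretch of the path in which the bonds change. As to its character, judged by how far the bond changes have come, the transition state is late.

Then the comparison of the bonds at that point has to be asked, pair by pair. For the two new bonds, C5-O7 is further along than N3-C2 at the transition state. For the transfer of the carboxyl carbon between its two partners, C5-O7 and N3-C5 are about equally far along at the transition state. Does the path pause anywhere along the way? According to the calculation, the path runs in one stage.

A sceptic also wants to see the molecule beyond the saddle point, with an eye on the distance between nitrogen and the amide carbon and on the distance between nitrogen and the carboxyl carbon. The calculation gives that at 74% of the stretch of the path in which the bonds change the electronic energy at B3LYP-D3(BJ)/def2-SVP in the gas phase is 77.9 kcal/mol above the minimum at the reactant end of the path, with N3-C2 at 1.83 Å (bond order 0.61), C5-O7 at 1.42 Å (0.85), N3-C5 at 2.16 Å (0.16).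

What remains is the height of the climb. The calculation gives a barrier of 81.8 kcal/mol in electronic energy above the minimum at the reactant end of the path at B3LYP-D3(BJ)/def2-SVP in the gas phase. Does a second treatment of the energy on the same geometries give another number? It gives a barrier of 81.0 kcal/mol in electronic energy above the minimum at the reactant end of the path at ωB97M-V/def2-TZVP//B3LYP-D3(BJ)/def2-SVP in the gas phase.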